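`CC(C)/[CH:2]=[S+:7]/[O-:9].C[C:1]#[C:4]c1ccccn1`

Five atoms make up the ring in which the bonds change: C2, S7 and O9 from one reactant, C1 and C4 from the other. The sulfur compound is `CC(C)/[CH:2]=[S+:7]/[O-:9]`. Its chain of three atoms runs from carbon C2 through sulfur S7 to oxygen O9. C2 is drawn doubly bonded to S7, S7 carries a formal positive charge, and O9, singly bonded to S7, carries a formal negative charge. C2 bears one hydrogen and an isopropyl group, and as drawn the isopropyl group stands trans to O9 across the double bond. The other reactant is `C[C:1]#[C:4]c1ccccn1`. C1 and C4 are the two ends of its triple bond. C1 carries a methyl group. C4 carries a pyridine ring, attached through the ring carbon next to the ring nitrogen.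

Now to what happens at these atoms. At one end of the chain C2-C4 forms, and at the other end O9-C1 forms. C2-S7 drops to a single bond, and C4-C1 drops to a double bond. Sulfur and oxygen stay joined by a single line in both drawings, and the formal charges on them are absent from the product.

The product is `CC(C)[C@H:2]1[S:7][O:9][C:1](C)=[C:4]1c1ccccn1`, a five-membered ring of three carbons, one sulfur and one oxygen, with the sulfur and the oxygen side by side. Going round it, the atoms run C2, S7, O9, C1, C4 and back to C2. C2 keeps its hydrogen and its isopropyl group and is drawn as a stereocentre. The ring's one double bond lies between C1 and C4, with the methyl group on C1 and the pyridine ring on C4.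

39 reactions that we have computed ourselves make up a card of this reaction's class: each, as drawn, a 1,3-dipolar cycloaddition of a sulfine (a thiocarbonyl oxide) to an alkyne, each with a path that joins its two ends; all of them pair a thiocarbonyl S-oxide with an internal alkyne, and vary in the group trans to the oxygen on the thiocarbonyl S-oxide's hydrogen-bearing carbon and in the group on the triple bond across from the methyl group. The level is ωB97M-V/def2-TZVP//B3LYP-D3(BJ)/def2-SVP in the gas phase, the energies are electronic, and a barrier counts from the separated molecules. On the card the middle eight tenths of the barriers run from 17.9 kcal/mol to 24.1 kcal/mol, around a median of 21.2 kcal/mol. The card's test on itself: each member is left out in turn and given the median of the others; the mean absolute error is 2.0 kcal/mol, and 49% of the estimates lie within two kcal/mol. For this reaction the estimate, the median of the other members, is 21.3 kcal/mol. Calculated, the barrier is 18.4 kcal/mol. This barrier lies inside the span in which eight of ten of the card's barriers lie. The estimate came out 2.9 kcal/mol too high, a miss larger than the card's mean error of 2.0 kcal/mol. At the saddle point, for C2-C4 eight of ten of the card's reactions have 2.16 Å to 2.31 Å, the card estimates 2.28 Å, and the calculation gives 2.29 Å; for O9-C1 eight of ten of the card's reactions have 2.09 Å to 2.28 Å, the card estimates 2.20 Å, and the calculation gives 2.08 Å. The saddle point is early, judged by how far the bond changes have come.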